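How high is the barrier for `C[C@@H:8](c1ccoc1)[OH:1].FC[CH:7]=[O:6]>>C[C:8](c1ccoc1)=[O:1].FC[CH2:7][OH:6]`, and how much does that number depend on the level of theory?

Start with the bonds. Two must form, H8-C7 and H1-O6, and two must break, C8-H8 and O1-H1. Read the labels across the arrow and you can trace both hydrogens: H8 leaves C8 and ends on C7, while H1 leaves O1 and ends on O6.

As drawn, from left to right, this step is an uncatalysed transfer of two hydrogens from an alcohol to a carbonyl group.

Now look at the heavy atoms that remain. On the left, C8 carries a methyl group, the five-membered ring with its one oxygen, O1 and H8. Once H8 and H1 have gone, C8-O1 rises to a double bond. On the other molecule, C7 carries the fluoromethyl group and is doubly bonded to O6. Once it takes up H8, and O6 takes up H1, C7-O6 drops to a single bond.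

The saddle point and the minima on both sides were optimised at B3LYP-D3(BJ)/def2-SVP, and every other level here is a single point on those geometries. That leaves two open questions. How high is the barrier at the level of the geometry? What does each of the other levels give for this one saddle point?

To keep the numbers straight, energies are given in electronic energy at B3LYP-D3(BJ)/def2-SVP in the gas phase and a barrier is counted from the separated molecules, unless something else is named. For the level of the geometry, the calculation arrives at a 12.0 kcal/mol barrier above the separated molecules, in electronic energy at B3LYP-D3(BJ)/def2-SVP in the gas phase. The first single point on those structures brings a 17.9 kcal/mol barrier above the separated molecules, in electronic energy at B3LYP/def2-SVP//B3LYP-D3(BJ)/def2-SVP in the gas phase. Next in line stands a 14.6 kcal/mol barrier above the separated molecules, in electronic energy at PBE0-D3(BJ)/def2-TZVP//B3LYP-D3(BJ)/def2-SVP in the gas phase. The last single point comes to a 20.9 kcal/mol barrier above the separated molecules, in electronic energy at ωB97X-D/6-311+G(d,p)//B3LYP-D3(BJ)/def2-SVP in the gas phase.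

Each level also gives a balance between the two sides of the reaction. The level of the geometry has a reaction energy of -11.9 kcal/mol between the separate, relaxed molecules of the two sides, in electronic energy at B3LYP-D3(BJ)/def2-SVP in the gas phase. The first single point has a reaction energy of -12.3 kcal/mol between the separate, relaxed molecules of the two sides, in electronic energy at B3LYP/def2-SVP//B3LYP-D3(BJ)/def2-SVP in the gas phase. The next one has a reaction energy of -12.0 kcal/mol between the separate, relaxed molecules of the two sides, in electronic energy at PBE0-D3(BJ)/def2-TZVP//B3LYP-D3(BJ)/def2-SVP in the gas phase. The last one has a reaction energy of -11.2 kcal/mol between the separate, relaxed molecules of the two sides, in electronic energy at ωB97X-D/6-311+G(d,p)//B3LYP-D3(BJ)/def2-SVP in the gas phase.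

Now, how large is each shift in the barrier? Begin with the dispersion term: at B3LYP-D3(BJ)/def2-SVP, in electronic energy, the D3(BJ) dispersion term lowers the barrier, counted from the separated molecules, by 5.9 kcal/mol. For the second single point, set against B3LYP-D3(BJ)/def2-SVP, PBE0-D3(BJ)/def2-TZVP//B3LYP-D3(BJ)/def2-SVP raises the barrier, counted from the separated molecules, by 2.6 kcal/mol; both barriers are in electronic energy in the gas phase. For the third, set against B3LYP-D3(BJ)/def2-SVP, ωB97X-D/6-311+G(d,p)//B3LYP-D3(BJ)/def2-SVP raises the barrier, counted from the separated molecules, by 8.9 kcal/mol; both barriers are in electronic energy in the gas phase.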